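Two bonds have to be made in `Br[C:5]#[N+:2][O-:1].C[C:9](c1ncco1)=[S:6]>>C[C@:9]1(c2ncco2)[O:1][N:2]=[C:5](Br)[S:6]1`: C5-S6 and O1-C9. Along the way C5-N2 drops from a triple to a double bond, and S6-C9 drops to a single bond. Read from the drawing, O1, N2, C5, S6 and C9 end up in one five-membered ring, with the bromine on C5 and both the methyl group and the oxazole ring on C9.

The step drawn here, read from left to right, is a 1,3-dipolar cycloaddition of a nitrile oxide to a thiocarbonyl group.

As a synthetic chemist I want one figure for the barrier, but a single saddle point can be quoted in several ways. Which kind of energy do I quote, and from which starting point do I count? What follows is electronic energy at ωB97M-V/def2-TZVP on geometries from B3LYP-D3(BJ)/def2-SVP in the gas phase wherever nothing else is named, with each barrier counted from the separated molecules.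

On that footing, the step has a barrier in electronic energy above the separated molecules at ωB97M-V/def2-TZVP//B3LYP-D3(BJ)/def2-SVP in the gas phase that comes to 4.2 kcal/mol. Adding the vibrational corrections one at a time, the next entry is a barrier in electronic energy with zero-point energy above the separated molecules at ωB97M-V/def2-TZVP//B3LYP-D3(BJ)/def2-SVP in the gas phase that comes to 4.4 kcal/mol. Enthalpy brings a barrier in enthalpy above the separated molecules at ωB97M-V/def2-TZVP//B3LYP-D3(BJ)/def2-SVP in the gas phase that comes to 3.9 kcal/mol. The free energy comes next, with a barrier in free energy (harmonic, 1 atm) above the separated molecules at ωB97M-V/def2-TZVP//B3LYP-D3(BJ)/def2-SVP in the gas phase that comes to 16.4 kcal/mol. Handling the low modes separately gives a barrier in free energy (low modes after Grimme, 1 atm) above the separated molecules at ωB97M-V/def2-TZVP//B3LYP-D3(BJ)/def2-SVP in the gas phase that comes to 16.7 kcal/mol.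

What remains is the standard state. For a free energy of dissolved molecules, the standard state is the convention that every species is counted at a fixed molar concentration instead of a fixed gas pressure. With that convention, the calculation has a barrier in free energy (harmonic, 1 M) above the separated molecules at ωB97M-V/def2-TZVP//B3LYP-D3(BJ)/def2-SVP in the gas phase that comes to 14.5 kcal/mol. The low-mode treatment then stands at a barrier in free energy (low modes after Grimme, 1 M) above the separated molecules at ωB97M-V/def2-TZVP//B3LYP-D3(BJ)/def2-SVP in the gas phase that comes to 14.8 kcal/mol.

Now the starting point. The two molecules also form a complex at the reactant end of the path, and that minimum is a zero of its own. From there the step shows a barrier in electronic energy above the complex of the two partners at ωB97M-V/def2-TZVP//B3LYP-D3(BJ)/def2-SVP in the gas phase that comes to 9.0 kcal/mol. The free-energy figure on this zero is a barrier in free energy (harmonic, 1 M) above the complex of the two partners at ωB97M-V/def2-TZVP//B3LYP-D3(BJ)/def2-SVP in the gas phase that comes to 10.8 kcal/mol.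

How far apart do the two zeros lie? Counted from the complex of the two partners the barrier in electronic energy at B3LYP-D3(BJ)/def2-SVP in the gas phase is 6.7 kcal/mol higher than counted from the separated molecules. Keep basis-set superposition in mind: with a double-zeta basis, partners that sit close use each other's basis functions, so the complex and the saddle point both come out a few kcal/mol too low relative to the separated molecules.

Where does the step lead? The ring closure ends with a reaction energy of -31.9 kcal/mol in electronic energy between the minima at the two ends of the path at B3LYP-D3(BJ)/def2-SVP in the gas phase. The calculation also reaches a reaction energy of -43.9 kcal/mol in electronic energy between the minima at the two ends of the path at ωB97M-V/def2-TZVP//B3LYP-D3(BJ)/def2-SVP in the gas phase.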